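I look first at what sits on the reacting atoms in `CC(=O)c1ccc([C:7]([CH2:8][O:6][CH:9]=[CH2:4])=[CH2:1])cc1>>CC(=O)c1ccc([C:7](=[CH2:8])[CH2:1][CH2:4][CH:9]=[O:6])cc1`. C7 carries the aryl ring, and that ring has an acetyl group para to C7. C7 is also bonded to C1, a methylene end, and to C8, which holds O6. O6 links on to C9, and C9 is double bonded to C4, the other methylene end. So C9 and C4 carry no group beyond hydrogen.

Now the bonds. C4-C1 forms. O6-C8 breaks. C9-O6 rises to a double bond. C8-C7 rises to a double bond. C4-C9 drops to a single bond. C7-C1 drops to a single bond. As drawn, from left to right, this step is a Claisen-type [3,3]-sigmatropic rearrangement of an allyl vinyl or allyl aryl ether, sulfide or amine. The six atoms C1, C7, C8, O6, C9 and C4 make up a ring at the transition state, a chair.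

What would one expect from these structures? The forecaster reasoned that partial radical or polar character would build at C1 and C8, not at C7. It reasoned that the aryl ring on C7 would help only a little through conjugation. The forecaster thought that the acetyl group would have little direct influence on the reacting centres. The forecaster assumed that the bare vinyl end should add no donor or acceptor effect. The forecaster expected a barrier close to that of a plain allyl vinyl ether, lowered a little by the conjugation.

I turn to the other end of the step. The forecaster argued that trading a carbon-oxygen single bond and a carbon-carbon pi bond for a carbon-carbon single bond and a carbon-oxygen pi bond should pay off. The forecaster reasoned that the strong carbonyl would make the step clearly downhill. The forecaster thought that the new double bond would stay conjugated with the aryl ring.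

I need a convention before any number. The level is ωB97M-V/def2-TZVP//B3LYP-D3(BJ)/def2-SVP in the gas phase and the energies are given in electronic energy, unless something else is named; a barrier is counted from the reactant at its lowest located minimum. The calculation gives a barrier of 30.5 kcal/mol in electronic energy above the reactant at its lowest located minimum at ωB97M-V/def2-TZVP//B3LYP-D3(BJ)/def2-SVP in the gas phase. The blind forecast of 27.0 kcal/mol for the barrier in electronic energy above the reactant at its lowest located minimum at ωB97M-V/def2-TZVP//B3LYP-D3(BJ)/def2-SVP in the gas phase came out 3.5 kcal/mol too low.

Where does the count start? The minimum at the reactant end of the path is a starting point of its own. Taking it as the zero, I get a barrier of 29.1 kcal/mol in electronic energy above the minimum at the reactant end of the path at ωB97M-V/def2-TZVP//B3LYP-D3(BJ)/def2-SVP in the gas phase.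

Next I keep the geometries and vary the level. The barrier in electronic energy above the reactant at its lowest located minimum in the gas phase, always with the saddle point and the minima on both sides as optimised at B3LYP-D3(BJ)/def2-SVP, comes to 25.9 kcal/mol at B3LYP-D3(BJ)/def2-SVP, 30.2 kcal/mol at M06-2X/6-311+G(d,p), 30.6 kcal/mol at M06-2X/6-31G(d), 30.0 kcal/mol at ωB97X-D/6-311+G(d,p) and 30.5 kcal/mol at ωB97M-V/def2-TZVP. I take the shifts one at a time. Set against B3LYP-D3(BJ)/def2-SVP, M06-2X/6-311+G(d,p)//B3LYP-D3(BJ)/def2-SVP raises the barrier, counted from the reactant at its lowest located minimum, by 4.3 kcal/mol, both in electronic energy in the gas phase. The next pair goes the same way: set against B3LYP-D3(BJ)/def2-SVP, M06-2X/6-31G(d)//B3LYP-D3(BJ)/def2-SVP raises the barrier, counted from the reactant at its lowest located minimum, by 4.7 kcal/mol, both in electronic energy in the gas phase. One more pair remains: set against B3LYP-D3(BJ)/def2-SVP, ωB97X-D/6-311+G(d,p)//B3LYP-D3(BJ)/def2-SVP raises the barrier, counted from the reactant at its lowest located minimum, by 4.1 kcal/mol, both in electronic energy in the gas phase.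

Now, where does the step lead? The path ends with a -18.8 kcal/mol reaction energy in electronic energy between the minima at the two ends of the path at ωB97M-V/def2-TZVP//B3LYP-D3(BJ)/def2-SVP in the gas phase. The geometry's own level gives a -17.3 kcal/mol reaction energy in electronic energy between the minima at the two ends of the path at B3LYP-D3(BJ)/def2-SVP in the gas phase. The separate molecules show a -17.4 kcal/mol reaction energy in electronic energy between the separate, relaxed molecules of the two sides at ωB97M-V/def2-TZVP//B3LYP-D3(BJ)/def2-SVP in the gas phase. On the reaction energy, the blind forecast of -18.0 kcal/mol for the reaction energy in electronic energy between the separate, relaxed molecules of the two sides at ωB97M-V/def2-TZVP//B3LYP-D3(BJ)/def2-SVP in the gas phase came out 0.6 kcal/mol too low, which counts as a hit.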